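Look first at what sits on the reacting atoms. The reactant is `N#Cc1ccc([C:2]([S:3][CH2:7][CH:8]=[CH2:4])=[CH2:1])cc1`, the product `N#Cc1ccc([C:2](=[S:3])[CH2:1][CH2:4][CH:8]=[CH2:7])cc1`. C2 carries three things: the terminal methylene C1 through a double bond, the sulfur S3, and a benzene ring with a cyano group at the para position. S3 in turn holds an allyl group, attached at the methylene C7, which runs on through C8 to the terminal methylene C4. You have an allyl group and a vinyl group joined through sulfur.

Which bonds must change? C1-C4 forms and S3-C7 breaks. Around them the drawn structures shift their double bonds: C2-S3 rises to a double bond, C7-C8 rises to a double bond, C1-C2 drops to a single bond and C8-C4 drops to a single bond. At the transition state the reacting atoms form a ring of six atoms, and the shape is a boat.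

What would you expect from the structures alone? A forecaster who saw no numbers reasoned that the boat should cost more than a chair. It thought that the cyano-bearing aryl group on C2 could stabilise charge developing on the sulfur side, and that this should take a little off the barrier. The forecaster argued that sulfur, with its long and polarizable bonds, should let S3-C7 stretch easily, so that S3-C7 would change before C1-C4. The forecaster judged that the transition state would be central. It expected one smooth passage, with no intermediate on the way.

Now walk along the path. Two conventions before you start: bond orders are Wiberg bond orders in the IAO basis and charges are IAO charges, and barriers are counted from the minimum at the reactant end of the path; unless something else is named they are given in electronic energy, in the gas phase, at B3LYP-D3(BJ)/def2-SVP.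

Where do the two ends C1 and C4 stand on the way up, and what grip does sulfur keep on C7? Here the optimised path has this: 26% into the stretch of the path in which the bonds change, the electronic energy at B3LYP-D3(BJ)/def2-SVP in the gas phase stands at 16.4 kcal/mol above the minimum at the reactant end of the path; C1-C4 is 2.53 Å long (bond order 0.11), S3-C7 is 2.16 Å long (0.73).

Next, keep your eye on the same two bonds and go to the top. There, 51% into that stretch the energy stands at 22.3 kcal/mol; C1-C4 is 2.21 Å long (bond order 0.38), S3-C7 is 2.41 Å long (0.42).

Where on the path is this summit? On the matter of position, the blind forecast that the transition state would be central holds: judged by how far the bond changes have come, the transition state is central.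

Do the two bonds change one after the other? As for the sequence, the forecast that S3-C7 would change before C1-C4 along the path has the numbers leaning in its favour: they put S3-C7 ahead, though not by enough on every measure for a firm call.

And the profile as a whole? The forecast that the path would run in one stage holds: along the path the bonds change in one stage.

How high is the climb? The calculation finds a 22.3 kcal/mol barrier in electronic energy above the minimum at the reactant end of the path at B3LYP-D3(BJ)/def2-SVP in the gas phase. On the same geometries, the second level gives a 30.2 kcal/mol barrier in electronic energy above the minimum at the reactant end of the path at ωB97M-V/def2-TZVP//B3LYP-D3(BJ)/def2-SVP in the gas phase. For the height itself, the blind forecast of 29.0 kcal/mol for the barrier in electronic energy above the minimum at the reactant end of the path at B3LYP-D3(BJ)/def2-SVP in the gas phase came out 6.7 kcal/mol too high.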